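How high is the barrier when the cyclohexyl radical adds to this substrate, and how long is the forming bond at the transition state: `O([C@H]1[C@H](Oc2cc3OC(c4ccc(O)cc4)=[CH:5][C:9](c3c(c2)O)=[CH2:3])O[C@H](CO)[C@@H](O)[C@@H]1O)[C@H]1[C@@H]([C@H](O)[C@@H](O)[C@@H](O1)C)O.C1CCCC[CH:7]1>>c1cc(ccc1O)C1=[CH:5][C:9]([CH2:3][CH:7]2CCCCC2)c2c(O1)cc(O[C@@H]1O[C@H](CO)[C@H]([C@@H]([C@H]1O[C@@H]1O[C@@H](C)[C@H](O)[C@H]([C@H]1O)O)O)O)cc2O`?

The forecaster's first thought on seeing the structures was that the cyclohexyl radical should attack C3, the open end of the exocyclic methylene group with its two hydrogens. What happens here is an addition of a carbon radical at the methylene carbon of a vinyl arene. In the substrate C3 is doubly bonded to C9, a ring carbon that is also bonded to C5. In the drawn product C3-C7 is a new bond and C3-C9 becomes a single bond, with the radical centre on C9.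

The forecaster expected the spin left on C9 to be spread widely. It reasoned that C9 would become a benzylic centre conjugated through C5 with the enol ether carbon, the ring oxygen and the hydroxyphenyl ring. The forecaster concluded that such a centre should bring the transition state early.

The forecaster judged that the intrinsic barrier should be close to that of a very good radical acceptor, or lower. It thought polar effects should help somewhat, with a nucleophilic alkyl radical meeting an extended pi system. The forecaster assumed that the sugar units would act mainly as spectators. It reasoned that the large aromatic substrate would bind the cyclohexyl radical through dispersion. It argued that some of that binding would be lost in the attack geometry, and that this loss should add to the barrier.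

For the forming bond, the forecaster pictured an alkyl radical adding to a conjugated alkene. It expected that bond to be long, slightly longer than in addition to a simple alkene.

Now to the calculation. The neural network potential OrbMol v2 provided the energies and coordinates. Energies are gas-phase electronic energy, measured from the complex of both partners.

For this addition the computation finds a barrier that comes to 4.6 kcal/mol. The blind forecast of 5.0 kcal/mol for the barrier lies 0.4 kcal/mol over the calculated value. Only one starting arrangement and conformer of the partners was followed.

Turn now to the bonds around C9. The optimised structures show C3-C9 measuring 1.34 Å at the path's start, C3-C9 at 1.36 Å in the transition state and C3-C9 at 1.51 Å at the product end. Its neighbour in the ring has a C9-C5 length of 1.46 Å at the reactant end, C9-C5 at 1.45 Å in the transition state and C9-C5 at 1.38 Å at the product end of the path.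

The new bond shows C3-C7 at 1.55 Å at the path's end. The distance you asked about appears as C3-C7 at 2.38 Å at the saddle point. The forecast of 2.35 Å for C3-C7 is 0.03 Å shorter than the calculated value. The potential was trained to match ωB97M-V in def2-TZVPD.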